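`C/[N+:7]([CH2-:3])=[CH:5]/[C:8](C)=O.COC[C:6]#[C:9]C`

Two bonds have to be made, C5-C9 and C3-C6, and as drawn both are new links between the two partners: `C/[N+:7]([CH2-:3])=[CH:5]/[C:8](C)=O.COC[C:6]#[C:9]C>>COC[C:6]1=[C:9](C)[C@H:5]([C:8](C)=O)[N:7](C)[CH2:3]1`.

As drawn, from left to right, this step is a 1,3-dipolar cycloaddition of an azomethine ylide to an alkyne.

Read the partners atom by atom. In `C/[N+:7]([CH2-:3])=[CH:5]/[C:8](C)=O` N7 carries the positive charge and a methyl group. It is joined to C3, the methylene end with the negative charge, and by a double bond to C5. C5 holds one hydrogen and the acetyl group, whose carbonyl carbon is C8. In `COC[C:6]#[C:9]C` the triple bond joins C6 and C9. C6 carries the methoxymethyl group and C9 a methyl group.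

Now the product, `COC[C:6]1=[C:9](C)[C@H:5]([C:8](C)=O)[N:7](C)[CH2:3]1`. No bond has to break on the way there. C9-C6 is drawn triple in the alkyne and double in the product, and C5-N7 double in the azomethine ylide and single in the product. C3 has become a ring methylene bound to N7 and C6, and C5 is bound to N7, C8 and C9. The product carries no formal charge on N7 or C3. It holds a five-membered ring with one nitrogen and four carbons. Every atom of that ring comes from the two partners: N7, C3 and C5 from the azomethine ylide, C6 and C9 from the alkyne.

What remains is to follow the path from the two partners to this ring, with an eye on C5 and C9, C3 and C6. Unless something else is named, an energy here is an electronic energy at B3LYP-D3(BJ)/def2-SVP in the gas phase and a barrier is counted from the complex of the two partners. Bond orders are Wiberg bond orders in the IAO basis.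

How far apart do C5 and C9 stand, and C3 and C6, close to the start of the stretch in which the bonds change? 3% of the way along the stretch of the path in which the bonds change, the electronic energy at B3LYP-D3(BJ)/def2-SVP in the gas phase lies 6.9 kcal/mol above the complex of the two partners; C5-C9 measures 2.85 Å (bond order 0.05), C3-C6 measures 2.68 Å (0.07).

Where on the path does the transition state lie? The transition state comes at 32% of the stretch of the path in which the bonds change.

How high does it stand? The calculation finds a 10.8 kcal/mol barrier above the complex of the two partners, in electronic energy at B3LYP-D3(BJ)/def2-SVP in the gas phase. Beside it stands a 12.2 kcal/mol barrier above the complex of the two partners, in electronic energy at ωB97M-V/def2-TZVP//B3LYP-D3(BJ)/def2-SVP in the gas phase.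

How far have the bond changes come at that saddle point? Judged by how far the bond changes have come at the transition state, 24% on average (under 40% early, over 60% late), the transition state is early; the per cent of the stretch says where it lies on the way, which is another measure. The path has a single stage.

What do C5-C9 and C3-C6 measure beyond the transition state? 51% of the way along the stretch of the path in which the bonds change, the electronic energy at B3LYP-D3(BJ)/def2-SVP in the gas phase lies 5.2 kcal/mol above the complex of the two partners; C5-C9 measures 2.34 Å (bond order 0.40), C3-C6 measures 1.95 Å (0.61). The path goes on beyond the point at 51% of that stretch: the energy there is still 63.0 kcal/mol above the minimum at the product end of the path. The step has a reaction energy that comes to -57.8 kcal/mol between the minima at the two ends of the path, in electronic energy at B3LYP-D3(BJ)/def2-SVP in the gas phase.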